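`C[C:7](C)=[C:3]=O.C[C:6]1=[CH:9]C1>>C[C:7]1(C)[C:3](=O)[C@@H:9]2C[C@:6]12C`

`CO[C:7](C)=[C:3]=O.C[C:6]1=[CH:9]C1>>CO[C@@:7]1(C)[C:3](=O)[C@H:9]2C[C@@:6]12C`

Taken from left to right as drawn, the one reaction is a [2+2] cycloaddition of a ketene with an alkene to a cyclobutanone and so is the other.

In the methyl member and the methoxy member alike, the left-hand side holds methylcyclopropene, a three-membered ring with one double bond and a methylene carbon. That double bond joins C9 to C6, and C6 carries a methyl group. The second molecule on the left-hand side is a ketene, with C7 double-bonded to C3 and C3 double-bonded to oxygen. The right-hand side of each reaction is a single molecule: a cyclobutanone whose four-membered ring is fused to the three-membered ring. The atoms of the new ring run C7, C3, C9, C6. Two bonds form, C7-C6 and C3-C9. C7-C3 drops to a single bond, and C9-C6 drops to a single bond. In the methyl member, C7 carries two methyl groups; in the methoxy member, it carries one methyl group and one methoxy group, attached through the oxygen of that group. The changed group therefore stands directly on C7, an atom whose bonds change, on both sides: at the end of the ketene on the left-hand side, and on the ring carbon bonded to C3 and C6 on the right-hand side.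

Reactants and products keep their gas-phase structures, and the solvent model is applied to these in a single-point calculation; what is compared throughout is the electronic reaction energy at B3LYP-D3(BJ)/def2-SVP; one definition serves both members: right-hand side less left-hand side, taken between the separate, relaxed molecules of the two sides; lower means further towards the negative; at 1.0 kcal/mol or less apart, two reaction energies are too close to call.

Taken in the gas phase, the reaction energy is -53.4 kcal/mol in the methyl member's case and -62.8 kcal/mol in the methoxy member's; the difference comes to 9.4 kcal/mol, and the lower value belongs to the methoxy member.

In a conductor-like polarizable continuum model of acetonitrile the reaction energy of the methyl member is -55.0 kcal/mol and that of the methoxy member -63.9 kcal/mol, so that the methoxy member lies 8.9 kcal/mol lower.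

Run the methoxy member's reaction forwards and the methyl member's backwards, on paper: the energy of that exchange is the methoxy member's reaction energy less the methyl member's.

From the gas phase to the conductor-like model of acetonitrile, -1.6 kcal/mol is the shift of the methyl member's reaction energy and -1.1 kcal/mol that of the methoxy member's; the difference was -9.4 kcal/mol and becomes -8.9 kcal/mol: a change of 0.5 kcal/mol.

Within the class (45 counted pairs from 58 reactions), by size, reaction energies shift by 1.5 kcal/mol in the median and differences change by 0.5 kcal/mol; eight in ten differences change by no more than 0.8 kcal/mol; a lower member is named in the gas phase in 39 pairs; in the conductor-like model of acetonitrile that member stays lower in 39, gives way in none, and the call is too close in none; that count includes this pair.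

On a further pair from this class, take the difference in the conductor-like model of acetonitrile to be its value in the gas phase: within 0.8 kcal/mol of that value eight times out of ten; the lower member stays the lower in 39 of 39 pairs that can be ranked; single reaction energies are shifted at least twice as much, 1.5 kcal/mol against 0.5 kcal/mol in the median; the counts compare one setting with the other and give no verdict on the continuum model.

The rule, applied to this pair, misses by 0.5 kcal/mol, within the 0.8 kcal/mol allowed; the methoxy member stays the lower member, in the gas phase and in the conductor-like model of acetonitrile.

How often such an estimate holds was counted on some computed cases of the class; for further cases it may hold less often.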